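`O=[C:6]=[CH:1]/[CH:8]=[C:7](/c1ccccc1F)[CH:4]=[CH2:2]`

The reactant is an open chain with a ketene at one end and a vinyl group at the other. C6 is the ketene carbon: it carries the oxygen and is doubly bonded to C1. C1 bears one hydrogen and is joined by a single bond to C8, and C8 is doubly bonded to C7. C7 is the branching atom of the chain, with an ortho-fluorophenyl group and the vinyl group on it. That vinyl group consists of C4, bonded to C7, and the methylene end C2. The aryl group stands in the middle of the reacting chain, next to neither C6 nor C2. The step as drawn is `O=[C:6]=[CH:1]/[CH:8]=[C:7](/c1ccccc1F)[CH:4]=[CH2:2]>>O=[C:6]1[CH2:2][CH:4]=[C:7](c2ccccc2F)[CH:8]=[CH:1]1`. The step drawn here, read from left to right, is a six-electron ring closure of a dienylketene to a cyclohexa-2,4-dienone.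

The drawn product carries a six-membered carbon ring with a ketone group. C6-C2 is the one new bond, and it joins the ketene carbon to the methylene end. C6-C1, C8-C7 and C4-C2 each drop to a single bond, and C1-C8 and C7-C4 each rise to a double bond. No hydrogen moves: C2 is a methylene carbon on both sides of the arrow, and the carbon-oxygen double bond also stands on both sides.

Several questions are open. How high is the barrier on the way from the open chain to the ring? Where on the path does the transition state lie? How far has C6-C2 come there? Does the path run in a single stretch, or does it pass through an intermediate?

In what comes next, by bond order is meant the Wiberg bond order in the IAO basis. Throughout, energies are given in electronic energy at B3LYP-D3(BJ)/def2-SVP in the gas phase, unless something else is named, and a barrier is counted from the minimum at the reactant end of the path.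

On the climb, the pair to look at is C6 and C2, the two atoms that the new bond joins. At 24% of the stretch of the path in which the bonds change the electronic energy at B3LYP-D3(BJ)/def2-SVP in the gas phase is 5.4 kcal/mol above the minimum at the reactant end of the path, with C6-C2 at 2.35 Å (bond order 0.16). The top of the climb is the next place to look at. The transition state lies at 38% of the stretch of the path in which the bonds change. At 38% of the stretch of the path in which the bonds change the electronic energy at B3LYP-D3(BJ)/def2-SVP in the gas phase is 6.5 kcal/mol above the minimum at the reactant end of the path, with C6-C2 at 2.20 Å (bond order 0.28). Judged by how far the bond changes have come, the transition state is early. The climb to this saddle point comes out as a 6.5 kcal/mol barrier in electronic energy above the minimum at the reactant end of the path at B3LYP-D3(BJ)/def2-SVP in the gas phase, and as a 10.2 kcal/mol barrier in electronic energy above the minimum at the reactant end of the path at ωB97M-V/def2-TZVP//B3LYP-D3(BJ)/def2-SVP in the gas phase.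

The new bond's own progress along the whole stretch comes next. C6-C2 reaches half of its change at 55% of the stretch of the path in which the bonds change. As for intermediates, the path runs in one stage.

The next place to look at is the closing ring, again at the pair C6 and C2. At 96% of the stretch of the path in which the bonds change the electronic energy at B3LYP-D3(BJ)/def2-SVP in the gas phase is 20.7 kcal/mol below the minimum at the reactant end of the path, with C6-C2 at 1.63 Å (bond order 0.90). The point at 96% of that stretch is not the path's end: its energy stands 8.0 kcal/mol above the minimum at the product end of the path. The step has a -28.7 kcal/mol reaction energy in electronic energy between the minima at the two ends of the path at B3LYP-D3(BJ)/def2-SVP in the gas phase.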